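Notes to self on this one. Bonds to make in `[CH2:6]=[N+:3]=[N-:9].COC[C:8](C(=O)OC)=[CH2:1]>>COC[C@:8]1(C(=O)OC)[N:9]=[N:3][CH2:6][CH2:1]1`: C6-C1 and N9-C8. Those are the two new bonds, and no bond breaks as drawn. C6-N3 drops to a single bond, and C1-C8 drops to a single bond. N3-N9 is drawn as a double bond on both sides of the arrow.

Now the two molecules, straight from the structures. Diazomethane is a chain of three heavy atoms: the methylene carbon C6, the central nitrogen N3 with a formal positive charge, and the terminal nitrogen N9 with a formal negative charge. The alkene has a bare methylene end, C1, and a substituted end, C8, which carries the ester group and the methoxymethyl group. Which end meets which? As drawn, the carbon end of the chain, C6, bonds to the methylene end, C1, and the nitrogen end, N9, bonds to the substituted carbon, C8. N3 keeps both of its neighbours.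

The product is a five-membered ring; going around it, the atoms are C8, N9, N3, C6 and C1. C6 and C1 are now two neighbouring methylene groups, and C8 is the one ring atom with substituents. C8 is bonded to four different groups: N9, C1, the ester carbon and the methoxymethyl carbon. It is a stereocentre, and the product is drawn with one configuration. The product as drawn bears no formal charges.

This is one step, with one saddle point between the complex of the two molecules and the ring. At that saddle point the reacting atoms form a ring of five atoms, and the ester carbonyl group is s-cis to the reacting C1-C8 double bond. How high is it?

Each number in a solvent rests on single points at the gas-phase geometries, in electronic energy at B3LYP-D3(BJ)/def2-SVP, and is set against the gas phase; the barrier is counted from the complex of the two partners; up to 0.5 kcal/mol counts as about the same. For the step as drawn, the calculation gives a barrier of 11.3 kcal/mol in the gas phase. With the conductor-like model, acetonitrile lowers the barrier by 0.9 kcal/mol; toluene lowers it by 0.4 kcal/mol: the second counts as about the same as in the gas phase. With SMD, acetonitrile lowers the barrier by 1.2 kcal/mol; toluene lowers it by 0.9 kcal/mol. The conductor-like model and SMD lie within 0.5 kcal/mol of each other in the barrier, for each solvent. Charges are IAO charges. The labelled atoms are C6, N3 and N9 of the diazomethane chain and C1 and C8 of the alkene: at them C6-C1 and N9-C8 form, and C6-N3 and C1-C8 drop to single bonds. Signs aside, the labelled atoms bear 0.25 e less charge at the transition state than at the reactant end of the path. In every 100 steps computed alike whose labelled atoms bear over 0.10 e less charge, signs aside, at the transition state, acetonitrile in the conductor-like model lowers the barrier in 31, raises it in 33 and leaves it about the same in 36: this step belongs to the 31 with the lower barrier; in SMD acetonitrile lowers this step's barrier.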